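What did the forecaster have to work with? The drawn structures, the list of bonds that change, and the question put to it. It saw no length, no bond order and no energy from any calculation.

What do the structures show? The reactant is `N[NH:2][CH2:7][NH:9][CH3:8]`. In it C7 is a methylene carbon bonded to both N2 and N9. N9 also bears the methyl carbon C8, and N2 bears an amino group. The products are `[NH:9]=[CH2:7]` and `N[NH:2][CH3:8]`. Between the two sides C8-N2 forms, C8-N9 breaks and C7-N2 breaks, while C7-N9 rises to a double bond. The reacting atoms N2, C7, N9 and C8 make up a ring of four atoms at the transition state.

How did the forecaster arrive at a barrier? The forecaster reasoned that the small ring would put both nitrogens on the same side of the migrating methyl carbon. It thought that such an arrangement should be very unfavourable for substitution at a saturated carbon. The forecaster argued that the lone pair on N9 could help C7 release N2, and that the amino group next to N2 should make this nitrogen a somewhat better partner for the methyl group. It reasoned that these helps would soften a very costly step only in part.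

What geometry did it picture? The forecaster pictured N2 as largely detached from C7, with an iminium-like fragment left over. It expected the methyl group to be in transit, with its old bond to N9 stretched.

Where did it place the saddle point? The forecaster reasoned that two heavily stretched breaking bonds and an energy-consuming step should put the transition state on the late side.

The energies are electronic energies at B3LYP-D3/TZVP in the gas phase, each side as the set optimised it, each molecule on its own: the energies and the saddle point come from the RGD1 data set, which assigned the saddle point to this reaction with a trained classifier and reports no path followed from it at a DFT level. Ours are the bond orders (Wiberg, IAO basis) and the IAO charges, at B3LYP-D3(BJ)/def2-SVP on the set's geometries.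

What does the methyl carbon look like at the saddle point? The optimised structure has C8-N9 measuring 2.28 Å at the transition state. For this bond, the forecast of 1.95 Å for C8-N9 was 0.33 Å too short. The new contact appears as C8-N2 measuring 2.05 Å. In bond orders the calculation finds C8-N9 with a bond order of 0.46 and C8-N2 with a bond order of 0.45.

And the bond between the methylene carbon and the hydrazine nitrogen? The same structure shows C7-N2 measuring 1.52 Å. The forecast of 2.40 Å for C7-N2 was 0.88 Å too long. Its bond order can be set beside that of the old methyl bond: the bond order of C7-N2 at the transition state, 0.87, is larger than that of C8-N9, 0.46. The neighbouring bond of the ring is C7-N9 with a bond order of 1.17 at the transition state.

How far has each bond come? In shares of the change between reactant and products, C8-N9 has made 56% of its change in bond order, and C8-N2 has made 43% of its change in bond order. For the third bond, C7-N2 has made 12% of its change in bond order. At the transition state, C8-N9 is further along than C7-N2, and at the transition state, C8-N2 is further along than C7-N2. Over all of them, the three forming and breaking bonds have made 37% of their change in bond order on average at the transition state. The unevenness among the bonds is expressed by a synchronicity of 0.66 at the transition state.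

Where does that put the saddle point? The blind forecast that the transition state would be late does not hold: this is an early transition state.

How do the two sides compare in energy? The data set's structures give a reaction energy that comes to 17.2 kcal/mol. For the back reaction there is a 66.7 kcal/mol reverse barrier above the separate products.

How high is the climb? The saddle point stands for an 83.9 kcal/mol barrier above the reactant. On that height, the blind forecast of 85.0 kcal/mol for the barrier was 1.1 kcal/mol too high, which counts as a hit.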